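`[N-:5]=[N+:7]=[O:3].CC(=O)O[CH:6]=[C:9](C)C>>CC(=O)O[C@@H:6]1[N:5]=[N:7][O:3][C:9]1(C)C`

`[N-:5]=[N+:7]=[O:3].C[C:9](C)=[CH:6]C=O>>C[C:9]1(C)[O:3][N:7]=[N:5][C@H:6]1C=O`

One class holds both reactions shown: taken from left to right as drawn, either one is a 1,3-dipolar cycloaddition of nitrous oxide to an alkene.

One group separates the two structures: the acetoxy member carries an acetoxy group on C6, and the formyl member carries a formyl group on that same carbon. The left-hand side of each reaction holds two molecules: nitrous oxide, drawn as a chain of N5, N7 and O3 with a negative formal charge on N5 and a positive one on N7, and an alkene with a C9-C6 double bond. In that alkene, C9 bears two methyl groups, and C6 bears one hydrogen besides the varied group. The right-hand side of each holds one molecule, a five-membered ring running through C6, N5, N7, O3 and C9, with the formal charges gone. Two bonds are new there: O3-C9 forms and N5-C6 forms. The double bonds O3-N7 and C9-C6 are gone, and each drops to a single bond. The varied group stands directly on C6, an atom whose bonds change, on both sides. In the acetoxy member, the atom of the group bonded to C6 is an oxygen; in the formyl member, it is the carbonyl carbon. On the left, C6 is bonded to C9; on the right, C6 is the ring carbon bonded to both N5 and C9.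

The same structures, those optimised at B3LYP-D3(BJ)/def2-SVP, are used at both levels; which member has the lower, that is the more negative, reaction energy is said only for differences above 1.0 kcal/mol; a reaction energy is, for both members, the difference between the separate, relaxed molecules of the two sides, left-hand side subtracted from right-hand side; the reaction energies compared are electronic ones, for the gas phase.

The reaction energies at B3LYP/def2-SVP are -1.9 kcal/mol (the acetoxy member) and 3.4 kcal/mol (the formyl member), so that the acetoxy member lies 5.3 kcal/mol lower.

For the reaction energy at B3LYP-D3(BJ)/def2-SVP the calculation returns -8.0 kcal/mol for the acetoxy member and -1.7 kcal/mol for the formyl member; the acetoxy member's reaction energy is the lower of the two, by 6.3 kcal/mol.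

The difference, the formyl member's reaction energy less the acetoxy member's, is itself a reaction energy: that of a formal exchange, the formyl member's reaction run forwards and the acetoxy member's run backwards.

From B3LYP/def2-SVP to B3LYP-D3(BJ)/def2-SVP, -6.1 kcal/mol is the shift of the acetoxy member's reaction energy and -5.1 kcal/mol that of the formyl member's; with its sign, the difference is +5.3 kcal/mol before and +6.3 kcal/mol after the change, 1.0 kcal/mol apart.

For this class the count runs over 107 pairs, which draw on 124 reactions: the median sizes are 5.0 kcal/mol for the shift of a reaction energy and 0.5 kcal/mol for the change of a difference; in eight pairs out of ten the change stays at 0.8 kcal/mol or less; a lower member is named at B3LYP/def2-SVP in 79 pairs; at B3LYP-D3(BJ)/def2-SVP that member stays lower in 71, gives way in none, and the call is too close in 8; this pair is part of that count.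

If the pair is a new one of this class, take the difference at B3LYP-D3(BJ)/def2-SVP to be its value at B3LYP/def2-SVP: within 0.8 kcal/mol of that value eight times out of ten; in 71 of the 79 ranked pairs the lower member stays the same; for a single reaction energy the median shift is 5.0 kcal/mol, two times the difference's 0.5 kcal/mol or more; the accuracy of either level is not what these counts test.

In this pair the difference changes by 1.0 kcal/mol, outside the rule's 0.8 kcal/mol; the acetoxy member stays the lower member, at B3LYP/def2-SVP and at B3LYP-D3(BJ)/def2-SVP.

How often such an estimate holds was counted on some computed cases of the class; for further cases it may hold less often.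

With the geometries unchanged, a better level, ωB97M-V/def2-TZVP, gives reaction energies of -14.2 kcal/mol for the acetoxy member and -8.9 kcal/mol for the formyl member.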